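Start with the rings of this molecule: `[c:3]1([c:10]2[n:2]ncn2c(NCc2c(cccc2OC)F)c[cH:1]1)-[c:8]1[c:5]([CH3:9])nc(c[cH:4]1)C`. You see a pyridine ring, a fused pair made of a triazole and a pyridine-type ring that share C10 and a nitrogen, and a benzene ring further out. A single bond, C8-C3, joins the pyridine ring to the fused pair. From the far side of that pair, an amine nitrogen and a methylene group lead out to the benzene ring, which carries a methoxy group and a fluorine atom on the carbons beside the methylene. Keep an eye on N2, which sits in the triazole and is bonded to C10.

Both geometries and energies are those of OrbMol v2, which is a neural network potential. What turns in this molecule? What happens here is a turn about the bond linking two aromatic rings, through the flat form. Which atoms flank the axis? Around C8-C3, C4 bears a hydrogen, C5 bears a methyl group, C1 bears a hydrogen and C10 belongs to a fused ring.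

Which edge of the pyridine ring goes past which edge of the fused pair? At the transition state C5 faces C1 and C4 faces C10. Only this passage was computed, not the one that brings C5 past C10. How far does the turn go? The twist about C8-C3 reads 0° in the transition structure, against about 50° at the start and about 50° at the end. At the transition state the torsion C5-C8-C3-C10 comes to 180°. Does the axis itself respond? At the start C8-C3 is 1.48 Å, at the transition state 1.50 Å, at the end 1.48 Å. The angle C8-C3-C1 goes from 124° through 125° in the transition state to 124°. And how do the facing edges meet? On the edge where C5 faces C1, the closest contact at the transition state is H9···H1 at 1.96 Å. At the saddle point, where C4 meets C10, H4···N2 is down to 2.03 Å. The potential imitates ωB97M-V with def2-TZVPD.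

Now for the energies: what does the whole passage cost you? Numbers mean gas-phase electronic energy, measured from the starting form. End minus start comes to 0.1 kcal/mol, and the two count as level. Between the two you climb a 5.6 kcal/mol barrier. A single starting conformer underlies the barrier.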